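Two molecules meet here, and the groups on their reacting atoms can be read straight from the drawings. In the ketene `O=[C:6]=[CH:4]C(F)(F)F` the trifluoromethyl group sits on C4, the terminal carbon, and C4 is joined to C6, the central carbon, which bears the oxygen. In the aldehyde `Fc1cc(F)cc([CH:3]=[O:7])c1` a difluorinated aryl ring sits on C3, the carbonyl carbon, and C3 is double-bonded to O7. The reaction as drawn is `O=[C:6]=[CH:4]C(F)(F)F.Fc1cc(F)cc([CH:3]=[O:7])c1>>O=[C:6]1[C@@H:4](C(F)(F)F)[C@@H:3](c2cc(F)cc(F)c2)[O:7]1`. Two bonds form, C4-C3 and C6-O7. C4-C6 drops to a single bond, and C3-O7 drops to a single bond. The product is a lactone with a four-membered ring.

Both paths make the same bonds, and they go by the names of their products: the cis lactone `O=C1O[C@H](c2cc(F)cc(F)c2)[C@@H]1C(F)(F)F` and the trans lactone `O=C1O[C@H](c2cc(F)cc(F)c2)[C@H]1C(F)(F)F`. In the cis lactone the trifluoromethyl group and the aryl ring stand on the same side of the ring. In the trans lactone they stand on opposite sides.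

From the structures alone, one would expect the placement of these two groups to matter. The forecaster reasoned that the trans arrangement would keep the groups apart on the small ring. The forecaster argued that the fluorine lone pairs would repel the pi cloud of the aryl ring. The forecaster thought that the cis approach would bring the two groups close together, and that this penalty would be partly felt at the transition state already. Some attraction between the aryl ring and the ketene might favour a compact approach. The forecaster judged that such an attraction should be weak with these two groups present. The forecaster expected that the trans lactone path would have the lower barrier, and that the gap between the paths would reflect the penalty of the cis approach.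

Energies are given in electronic energy at ωB97M-V/def2-TZVP//B3LYP-D3(BJ)/def2-SVP in the gas phase, unless something else is named, and a barrier is counted from the separated molecules. On the order of the two barriers, the blind forecast that the trans lactone path would have the lower barrier holds: the barrier in electronic energy above the separated molecules at ωB97M-V/def2-TZVP//B3LYP-D3(BJ)/def2-SVP in the gas phase on the trans lactone path, 22.9 kcal/mol, is lower than that on the cis lactone path, 26.2 kcal/mol. As for the size of the difference, the blind forecast of 2.0 kcal/mol for the gap by which the trans lactone path would lie below the other, both barriers taken in electronic energy above the separated molecules at ωB97M-V/def2-TZVP//B3LYP-D3(BJ)/def2-SVP in the gas phase, came out 1.3 kcal/mol too small, which counts as a hit. The trans lactone path is favoured over the cis lactone path, of the paths computed. In the calculation, the barrier in electronic energy above the separated molecules at ωB97M-V/def2-TZVP//B3LYP-D3(BJ)/def2-SVP in the gas phase of the cis lactone path lies 3.3 kcal/mol above that of the trans lactone path.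

What do the two transition states look like? On the cis lactone path the optimised structure has 2.40 Å for C4-C3 and 1.64 Å for C6-O7 at the transition state of the cis lactone path. On the trans lactone path the optimised structure has 2.41 Å for C4-C3 and 1.58 Å for C6-O7 at the transition state of the trans lactone path. Distances give one measure of each structure. For a second measure, the bond orders are of Wiberg's kind, in the IAO basis, at B3LYP-D3(BJ)/def2-SVP. The transition state is central in both paths. Across the pair, the two paths are about the same in the C4-C3 distance and the share of its change in bond order that C4-C3 has made, all at the transition state.

The next bond to ask about is C6-O7. In the computed structures, C6-O7 at the transition state of the trans lactone path, 1.58 Å, is shorter than that bond at the transition state of the cis lactone path, 1.64 Å. Beside that distance stands its progress: the share of its change in bond order that C6-O7 has made at the transition state of the cis lactone path, 54%, is smaller than that at the transition state of the trans lactone path, 60%.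

Within each structure, the two forming bonds can also be set against each other. C6-O7 is further along than C4-C3 at the transition state of the cis lactone path, and C6-O7 is further along than C4-C3 at the transition state of the trans lactone path.

Beyond the transition states lie the two lactones themselves. For these, the reaction energy in electronic energy between the separate, relaxed molecules of the two sides at ωB97M-V/def2-TZVP//B3LYP-D3(BJ)/def2-SVP in the gas phase on the cis lactone path, -28.1 kcal/mol, is higher than that on the trans lactone path, -29.5 kcal/mol.

One further comparison returns to the barriers, now with the energies of the method that supplied the geometries. There, the barrier in electronic energy above the separated molecules at B3LYP-D3(BJ)/def2-SVP in the gas phase on the trans lactone path, 17.2 kcal/mol, is lower than that on the cis lactone path, 20.8 kcal/mol.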